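Read the groups off the drawing: `C[N:2]=[N+:7]=[N-:8].COC(=O)[C:6]#[C:1]C(F)(F)F>>COC(=O)[c:6]1[n:2](C)[n:7][n:8][c:1]1C(F)(F)F`. The step drawn here, read from left to right, is a 1,3-dipolar cycloaddition of an azide to an alkyne. The azide is a chain of three nitrogens, N2, N7 and N8, with a methyl group on N2; N7 carries the formal positive charge and N8 the formal negative charge. The alkyne has C6 and C1 as its triply bonded carbons: C6 bears the methyl ester group, attached through its carbonyl carbon, and C1 bears the trifluoromethyl group. Two bonds form. N2-C6 joins the methylated end of the azide to the ester-bearing carbon, and N8-C1 joins the unsubstituted end to the carbon with the trifluoromethyl group. C6-C1 is drawn triple in the alkyne and N7-N8 is drawn double in the azide; both are ring bonds in the product. New in the product is a five-membered ring through N2, N7, N8, C1 and C6, in which C6 and C1 each bear a ring nitrogen beside their own group. One level throughout, B3LYP-D3(BJ)/def2-SVP, gas phase, geometries and harmonic frequencies included; in this class two molecules meet at the saddle point; each barrier is taken from the separated molecules. No vibration is ever at rest; what all of them keep at absolute zero is the zero-point energy, and its change enters the barrier. This step has an electronic barrier of 7.7 kcal/mol; with zero-point energy it stands at 8.6 kcal/mol: a correction of +0.9 kcal/mol. 177 steps of the class are counted: their median correction is +0.7 kcal/mol, and four of five run from +0.5 kcal/mol to +0.9 kcal/mol; this step's correction lies at the upper end of that range. A margin of 0.2 kcal/mol around the electronic barrier plus 0.7 kcal/mol took in at least four in five of these steps: keep it for a further step. 7.7 kcal/mol plus 0.7 kcal/mol makes 8.4 kcal/mol; computed: 8.6 kcal/mol; the gap, 0.2 kcal/mol, lies inside the margin.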